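The forecaster thought first of the substituents on the two structures. The step as drawn is `C[C:1](C(F)(F)F)=[CH2:4].Fc1c(F)c(F)c([C:7](=[O:6])[O:9][OH:3])c(F)c1F>>C[C@@:1]1(C(F)(F)F)[CH2:4][O:3]1.Fc1c(F)c(F)c([C:7]([OH:6])=[O:9])c(F)c1F`. The step drawn here, read from left to right, is an epoxidation of an alkene by a peracid (the Prilezhaev reaction). Partner A is `[CH2:4]=[C:1](C)C(F)(F)F`, which bears C1 and C4, and partner B is `[O:6]=[C:7]([O:9][OH:3])c1c(F)c(F)c(F)c(F)c1F`, which bears O3, H3, O6, C7 and O9. C1 bears a methyl and a trifluoromethyl group, C4 is the methylene end, and C7 joins the carbonyl oxygen O6, the peroxide oxygen O9 and a pentafluorophenyl ring. Three bonds form and two break: C4-O3, C1-O3 and H3-O6 form, while O3-H3 and O3-O9 break. One product holds a three-membered ring of two carbons and one oxygen; the other is a carboxylic acid.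

The forecaster reasoned that the pentafluorophenyl ring would make the peroxide oxygen a stronger electrophile and would lower the barrier. It also reasoned that the trifluoromethyl group would make the double bond a poor nucleophile. The methyl group on the same carbon should compensate only in part. The forecaster concluded that the barrier should stand above that of a simple alkyl alkene with this peracid. The forecaster expected O3 to come closer to C4, since the methyl group would push density toward that terminal carbon. The more substituted C1 should keep the longer distance. The trifluoromethyl group should suppress cationic character at C1, so the asymmetry should stay limited. The forecaster argued that a deactivated alkene should move the transition state along the oxygen-transfer coordinate, with the peroxide bond and the hydrogen shift still incomplete. The forecaster concluded that the position would be central.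

The calculation locates a saddle point with a single imaginary frequency of 442i cm-1. On the methylene side the optimised structure has C4-O3 at 2.02 Å at the transition state. The forecast of 2.05 Å for C4-O3 was 0.03 Å too long, which counts as a hit. On the side of the substituted carbon the same structure has C1-O3 at 2.08 Å. The forecast of 2.25 Å for C1-O3 was 0.17 Å too long. C4-O3 at the transition state, 2.02 Å, is shorter than C1-O3, 2.08 Å. The two new bonds of the ring finish with C4-O3 at 1.43 Å at the product end of the path and C1-O3 at 1.43 Å. The peroxide link runs from O3-O9 at 1.42 Å at the reactant end of the path to O3-O9 at 1.84 Å at the transition state. The migrating hydrogen shows O3-H3 at 0.99 Å at the reactant end of the path and then O3-H3 at 1.01 Å at the transition state. O3-H3 at the transition state, 1.01 Å, is shorter than H3-O6, 1.62 Å.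

How far has each bond come? A measure is needed for that question: by bond order is meant the Wiberg bond order in the IAO basis, by charge the IAO charge, at B3LYP-D3(BJ)/def2-SVP. C4-O3 has covered 37% of the way to its product bond order at the transition state, and C1-O3 has covered 31% of the way to its product bond order. O3-O9 has covered 48% of the way to its product bond order. H3-O6 has covered 13% of the way to its product bond order, and O3-H3 has covered 11% of the way to its product bond order. The several forming and breaking bonds have made 28% of their change in bond order on average. The blind forecast that the transition state would be central does not hold: the saddle point is early. Along the path the bonds change in one stage, and the same point has a synchronicity of 0.71 at the transition state.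

Next comes the flow of charge between the two molecules. Partner A has given up 0.32 e of charge at the transition state, and partner B has taken up 0.32 e of charge at the transition state. At O9 the path shows a charge of -0.14 e on O9 at the reactant end of the path and then a charge of -0.32 e on O9 at the transition state. For the frontier orbitals, the gap from the HOMO of partner A to the LUMO of partner B at B3LYP-D3(BJ)/def2-SVP, 5.5 eV, is smaller than the gap from the HOMO of partner B to the LUMO of partner A at B3LYP-D3(BJ)/def2-SVP, 7.2 eV.

Now the energies. Energies are given in electronic energy at ωB97M-V/def2-TZVP//B3LYP-D3(BJ)/def2-SVP in the gas phase, unless something else is named, and a barrier is counted from the complex of the two partners. Over the whole step the calculation gives a reaction energy in electronic energy between the minima at the two ends of the path at ωB97M-V/def2-TZVP//B3LYP-D3(BJ)/def2-SVP in the gas phase that comes to -54.4 kcal/mol. The climb to the saddle point comes out as a barrier in electronic energy above the complex of the two partners at ωB97M-V/def2-TZVP//B3LYP-D3(BJ)/def2-SVP in the gas phase that comes to 29.0 kcal/mol. The blind forecast of 20.0 kcal/mol for the barrier in electronic energy above the complex of the two partners at ωB97M-V/def2-TZVP//B3LYP-D3(BJ)/def2-SVP in the gas phase was 9.0 kcal/mol too low.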